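Notes to self, one step as drawn: `C[N:1](C)[C@:7]1(CC2CCC2)[N:6]=[N:9]1>>C[N:1](C)[C:7]CC1CCC1.[N:6]#[N:9]`.

C7 has no hydrogen: it carries the ring nitrogens N6 and N9, the dimethylamino group through N1, and a methylene bearing a cyclobutane ring. As drawn, from left to right, this step is a loss of dinitrogen from a diazirine to a carbene.

The left side is one molecule, `C[N:1](C)[C:7]1(CC2CCC2)[N:6]=[N:9]1`, whose three-membered ring holds one carbon and two nitrogens. Inside that ring N6 and N9 share a double bond, and each has a single bond to C7. N6 and N9 carry no substituent and no hydrogen of their own. The right side is two molecules. One is the carbene `C[N:1](C)[C:7]CC1CCC1`, in which C7 is drawn with two bonds and still no hydrogen. The other is dinitrogen, `[N:6]#[N:9]`, made up of N6 and N9 alone. Two bonds break, C7-N6 and C7-N9, and the drawing shows no new bond between atoms that stood apart on the left. N6-N9 rises to a triple bond. No atom bears a formal charge on either side.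

Throughout this class one molecule becomes two; geometries, harmonic frequencies and energies are all computed at B3LYP-D3(BJ)/def2-SVP in the gas phase; both reaction energies are differences between the separate, relaxed molecules of the two sides, product side less reactant side; each species counts as an ideal gas at 1 atm, 298.15 K. For this step the calculation gives a reaction energy of -14.2 kcal/mol in electronic energy and of -28.0 kcal/mol in free energy: its correction is -13.8 kcal/mol. The entropy term alone comes to -11.7 kcal/mol: two molecules move and turn freely where one did, and what was vibration is now free motion; beside the entropy term stands -2.1 kcal/mol of zero-point energy and thermal enthalpy. Over 8,144 computed steps of every class in which one molecule becomes two (up to 24 non-hydrogen atoms), the median correction is -15.1 kcal/mol, four in five from -17.1 kcal/mol to -13.3 kcal/mol; for a similar step of a class not counted here: take 15.1 kcal/mol off its electronic reaction energy; margin 2.0 kcal/mol. That margin comes from the steps counted, most of which lose a small molecule, and does not hold for every class: many steps that split a molecule take off about 18 kcal/mol. In this one class 107 steps are counted: median correction -14.3 kcal/mol, four fifths of them between -14.8 kcal/mol and -12.9 kcal/mol; this step's own correction lies inside that range. Knowing the class sharpens the estimate: take 14.3 kcal/mol off the electronic reaction energy of a further step to reach the one in free energy, margin 1.4 kcal/mol, as far as that range reaches from the median; the two margins come from how far the corrections scatter; the error of the level itself is in neither. On this step, by the count of molecules alone, -14.2 kcal/mol less 15.1 kcal/mol gives -29.3 kcal/mol, 1.3 kcal/mol from the computed -28.0 kcal/mol: inside the count's margin of 2.0 kcal/mol. Worked with the class's median, -14.2 kcal/mol less 14.3 kcal/mol comes to -28.5 kcal/mol, 0.5 kcal/mol from the computed -28.0 kcal/mol, inside the class's margin of 1.4 kcal/mol; on this step the class's rule is the closer of the two. For steps of this kind the more reliable ωB97M-V/def2-TZVP puts the electronic reaction energy about 6 kcal/mol lower than B3LYP-D3(BJ)/def2-SVP does, which would make it about -20 kcal/mol for this step.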